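`Br[c:5]1o[cH:9][cH:2][cH:4]1.COC(=O)OC[CH:6]=[O:3]`

The one change between the two reactions is the group on C5 of the furan ring: bromine in the bromo member, `Br[c:5]1o[cH:9][cH:2][cH:4]1`, and a methoxy group in the methoxy member, `CO[c:5]1o[cH:9][cH:2][cH:4]1`. The partner in both is the aldehyde `COC(=O)OC[CH:6]=[O:3]`. For the bromo member the reaction as drawn is `Br[c:5]1o[cH:9][cH:2][cH:4]1.COC(=O)OC[CH:6]=[O:3]>>COC(=O)OC[C@H:6]1[C@H:9]2O[C@:5](Br)([CH:4]=[CH:2]2)[O:3]1`. Two bonds form in it: C9-C6 joins a ring carbon to the carbonyl carbon, and C5-O3 joins the carbon that bears the group to the carbonyl oxygen. C6-O3, C9-C2 and C4-C5 each drop to a single bond, and C2-C4 rises to a double bond. The varied group thus sits directly on an atom that gains a bond. C9, the atom that gains the other new bond, is joined to C5 through the ring oxygen.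

How high is the barrier with each group? Does the change reach C9-C6, or does it stay at C5-O3? Which of the two new bonds has come further in each member, and where does each step end?

Throughout, unless something else is named, an energy here is an electronic energy at ωB97M-V/def2-TZVP on geometries from B3LYP-D3(BJ)/def2-SVP in the gas phase and a barrier is counted from the separated molecules. In the calculation, from the methoxy member to the bromo member the barrier in electronic energy above the separated molecules at ωB97M-V/def2-TZVP//B3LYP-D3(BJ)/def2-SVP in the gas phase goes up by 9.4 kcal/mol, from 12.5 kcal/mol to 21.9 kcal/mol.

Now the transition states. In both members the reacting atoms form a ring of six atoms, and the shape is exo. For what comes next, the bond orders are of Wiberg's kind, in the IAO basis and the charges are IAO charges, at B3LYP-D3(BJ)/def2-SVP. The group stands on C5. The bond to ask about next is C5-O3. C5-O3 at the transition state of the methoxy member, 2.19 Å, is longer than that bond at the transition state of the bromo member, 2.05 Å. The other new bond, C9-C6, and its two carbons are the next thing to examine. The two members are about the same in the C9-C6 distance, the charge on C9 and the charge on C6, all at the transition state. What charges do the two atoms of C5-O3 carry in the two structures? The charge on C5 at the transition state of the methoxy member, 0.48 e, is more positive than that at the transition state of the bromo member, 0.21 e, and the charge on O3 at the transition state of the bromo member, -0.50 e, is more positive than that at the transition state of the methoxy member, -0.57 e. How evenly do the two bonds form within each member? At the transition state of the methoxy member, C9-C6 is further along than C5-O3, and at the transition state of the bromo member, C5-O3 is less advanced than C9-C6. Along the path, the transition state is central in both members.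

Each step ends in a bridged bicyclic product, `COC(=O)OC[C@@H]1O[C@@]2(Br)C=C[C@@H]1O2` for the bromo member and `COC(=O)OC[C@H]1O[C@]2(OC)C=C[C@H]1O2` for the methoxy member. For the step as a whole, the reaction energy in electronic energy between the separate, relaxed molecules of the two sides at ωB97M-V/def2-TZVP//B3LYP-D3(BJ)/def2-SVP in the gas phase for the bromo member, -2.8 kcal/mol, is higher than that for the methoxy member, -8.4 kcal/mol. For comparison, the barrier in electronic energy above the separated molecules at B3LYP-D3(BJ)/def2-SVP in the gas phase for the bromo member, 20.2 kcal/mol, is higher than that for the methoxy member, 9.9 kcal/mol.

Does the barrier go along with the C5-O3 distance at the transition state?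

In this pair the lower barrier in electronic energy above the separated molecules at ωB97M-V/def2-TZVP//B3LYP-D3(BJ)/def2-SVP in the gas phase goes with the longer C5-O3 distance at the transition state.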